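Question: in the step `Fc1ccc([N:1]=[N+:4]=[N-:3])cc1.CC(=O)O[CH:6]=[CH2:8]>>CC(=O)O[C@@H:6]1[N:1](c2ccc(F)cc2)[N:4]=[N:3][CH2:8]1`, which bonds change, how far have they come at the transition state, how high is the barrier and where does the step end?

N1 carries the fluorinated aryl ring, N4 sits between N1 and N3, and N3 is the free end of the nitrogen chain. C6 carries the acetoxy group through its oxygen, and C8 is the bare methylene end of the double bond. Partner A is `[N-:3]=[N+:4]=[N:1]c1ccc(F)cc1`, which bears N1, N3 and N4, and partner B is `[CH2:8]=[CH:6]OC(C)=O`, which bears C6 and C8. The drawing asks for two new bonds: N1-C6 forms and N3-C8 forms. C6-C8 drops to a single bond, and N1-N4 drops to a single bond. The product holds a five-membered ring, with the acetoxy group on the carbon next to the aryl-bearing nitrogen. The step drawn here, read from left to right, is a 1,3-dipolar cycloaddition of an azide to an alkene.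

For everything that follows, by bond order is meant the Wiberg bond order in the IAO basis, by charge the IAO charge, at B3LYP-D3(BJ)/def2-SVP.

From the structures one would expect the acetoxy oxygen on C6 to push electron density toward C8. C8 should then be the nucleophilic end of the alkene, and C6 should carry a partial positive charge. The forecaster mistook N3 for the most nucleophilic site of the azide, which is in fact the aryl-bearing N1. It likewise mistook N1 for the site that best accepts density, which is in fact the terminal N3. The forecaster concluded that the main flow of electrons should run from the alkene into the azide. It expected N3-C8 to be the more advanced of the two forming bonds, shorter and with more bond order built up. N1-C6 was expected to trail, since the oxygen lone pair should make C6 reluctant to pyramidalize early. The forecaster judged that the acetoxy group would be only weakly donating. It reasoned that this would bring only a small gain over an unactivated alkene. The loss of azide and alkene conjugation in the closing ring should also keep the barrier up.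

Now the transition state itself. The optimised structure has lengths of 2.20 Å for N1-C6 and 2.07 Å for N3-C8 at the transition state. The forecast of 2.30 Å for N1-C6 turned out 0.10 Å too long, which counts as a hit. The forecast of 2.15 Å for N3-C8 turned out 0.08 Å too long, which counts as a hit.

How far has each new bond come in its order? N1-C6 has made 29% of its change in bond order, and N3-C8 has made 41% of its change in bond order. The blind forecast that N3-C8 would be further along than N1-C6 at the transition state has the numbers leaning in its favour: they put N3-C8 ahead, though not by enough on every measure for a firm call. The bonds inside the two partners stand at N1-N4 with a bond order of 1.36 at the transition state, C6-C8 with a bond order of 1.49 and N3-N4 with a bond order of 2.09.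

Where does this point lie between reactants and product? On average the two forming bonds stand at 35% of their change in bond order, and this is an early transition state. The path runs in one stage.

How high is the climb to this point? The setting, unless another is named: electronic energy, ωB97M-V/def2-TZVP//B3LYP-D3(BJ)/def2-SVP, the gas phase, with a barrier measured from the separated molecules. The step faces a barrier of 16.8 kcal/mol in electronic energy above the separated molecules at ωB97M-V/def2-TZVP//B3LYP-D3(BJ)/def2-SVP in the gas phase. The blind forecast of 18.0 kcal/mol for the barrier in electronic energy above the separated molecules at ωB97M-V/def2-TZVP//B3LYP-D3(BJ)/def2-SVP in the gas phase turned out 1.2 kcal/mol too high, which counts as a hit.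

What does it cost to bend each partner into shape? The electronic distortion energy of partner B at B3LYP-D3(BJ)/def2-SVP in the gas phase, 7.3 kcal/mol, is smaller than that of partner A, 23.5 kcal/mol. The 23.5 kcal/mol of electronic energy to distort partner A, the 7.3 kcal/mol of electronic energy to distort partner B and the electronic interaction energy of -20.3 kcal/mol between them add up to the barrier of 10.5 kcal/mol in electronic energy above the separated molecules at B3LYP-D3(BJ)/def2-SVP in the gas phase.

Where does the step end, once the ring has closed? The calculation gives a -34.5 kcal/mol reaction energy in electronic energy between the separate, relaxed molecules of the two sides at ωB97M-V/def2-TZVP//B3LYP-D3(BJ)/def2-SVP in the gas phase.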